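`COC(=O)C[N:8]=[N+:4]=[N-:5].c1coc([C:9]#[CH:6])n1`

What happens to the barrier of this azide and alkyne cycloaddition when the group on the alkyne is changed?

Let us take that slowly, and begin with the one place that changes. The position that varies is C9, the alkyne carbon that carries a ring. Four groups are tried there, and I will bring them in this order: oxazol-2-yl in `C#Cc1ncco1`, 2-furyl in `C#Cc1ccco1`, 3-furyl in `C#Cc1ccoc1` and 4-pyridyl in `C#Cc1ccncc1`. The partner stays the same throughout, the azide `COC(=O)CN=[N+]=[N-]`, which carries a methyl ester group on the methylene beside its nitrogen chain.

Before any energy comes in, look at the drawing, because a great deal can be read from it with a pencil alone. Write out the oxazol-2-yl member with its reacting atoms labelled: `COC(=O)C[N:8]=[N+:4]=[N-:5].c1coc([C:9]#[CH:6])n1>>COC(=O)C[n:8]1[n:4][n:5][c:9](-c2ncco2)[cH:6]1`. The azide is a chain of three nitrogens. N8 sits on the methylene, N4 stands in the middle with a formal positive charge, and N5 stands at the end with a formal negative charge. The alkyne offers two carbons: C6, which bears a hydrogen, and C9, which bears the ring.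

Now follow the atoms into the product. Two bonds form, N8-C6 and N5-C9, and with them a five-membered ring closes, made of N8, N4, N5, C9 and C6. Every member makes these same two bonds. In every drawn product, the ester side chain stands on N8, beside C6, and the varied group stands on C9, beside N5. The products differ in that one group, as you can see by comparing `COC(=O)Cn1cc(-c2ncco2)nn1` with `COC(=O)Cn1cc(-c2ccncc2)nn1`.

What, then, differs as drawn? Each group is attached directly to C9, one of the two carbons that take up a new bond, and each is attached through a ring carbon. The differences lie in the ring itself. Oxazol-2-yl and the two furyl groups are five-membered rings, while 4-pyridyl is a six-membered ring. Oxazol-2-yl and 4-pyridyl each hold a ring nitrogen, and oxazol-2-yl and both furyl groups hold a ring oxygen.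

A useful way to sort them is to stand on the ring carbon bonded to C9 and look at its neighbours in the ring. In oxazol-2-yl, those neighbours are the ring nitrogen and the ring oxygen. In 2-furyl, one neighbour is the ring oxygen and the other is a carbon. In 3-furyl, both neighbours are carbons, and the oxygen sits one carbon away. In 4-pyridyl, both neighbours are carbons too, and the nitrogen stands across the ring from the point of attachment. The two furyl groups have the same ring atoms and differ in which ring carbon is bonded to C9.

That is everything the drawing can tell us, and it leaves two questions open. How high is the barrier for each member? And which other quantity changes from member to member along with it? For those we need the calculation.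

Now to the energies: here the level is ωB97M-V/def2-TZVP//B3LYP-D3(BJ)/def2-SVP in the gas phase, energies are told in electronic energy and a barrier is measured from the separated molecules, save where something else is named. Take the two groups with a ring oxygen beside the point of attachment: the barrier in electronic energy above the separated molecules at ωB97M-V/def2-TZVP//B3LYP-D3(BJ)/def2-SVP in the gas phase for the oxazol-2-yl member, 19.3 kcal/mol, and that for the 2-furyl member, 18.3 kcal/mol, are about the same. Then take the two groups with carbon on both sides of that point: the barrier in electronic energy above the separated molecules at ωB97M-V/def2-TZVP//B3LYP-D3(BJ)/def2-SVP in the gas phase for the 3-furyl member, 19.5 kcal/mol, and that for the 4-pyridyl member, 19.3 kcal/mol, are about the same. Over the four members, the calculation finds a range of 1.2 kcal/mol between the lowest and the highest value of the barrier in electronic energy above the separated molecules at ωB97M-V/def2-TZVP//B3LYP-D3(BJ)/def2-SVP in the gas phase in the series.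

Does the reaction energy go along with the barrier? Lay the four values out and look at them beside the barriers. In rising order of the reaction energy in electronic energy between the separate, relaxed molecules of the two sides at ωB97M-V/def2-TZVP//B3LYP-D3(BJ)/def2-SVP in the gas phase: the oxazol-2-yl member, -78.0 kcal/mol; the 2-furyl member, -76.2 kcal/mol, and the 4-pyridyl member, -76.0 kcal/mol, about the same; the 3-furyl member, -74.5 kcal/mol.

Next, a length. How long is the forming bond to C6 at the transition state in each member? In rising order of the length of N8-C6 at the transition state: the oxazol-2-yl member, 2.04 Å; the 4-pyridyl member, 2.11 Å; the 2-furyl member, 2.15 Å, and the 3-furyl member, 2.15 Å, about the same.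

And what about the other new bond, the one that reaches the carbon carrying the group? The optimised structures have an N5-C9 distance of 2.30 Å at the transition state of the oxazol-2-yl member and an N5-C9 distance of 2.27 Å at the transition state of the 2-furyl member. The remaining pair has an N5-C9 distance of 2.25 Å at the transition state of the 3-furyl member and an N5-C9 distance of 2.28 Å at the transition state of the 4-pyridyl member.

Distances are one way to describe the saddle point. Bond orders are another, and bond orders are Wiberg bond orders in the IAO basis, at B3LYP-D3(BJ)/def2-SVP. Where does the saddle point lie on the way from the reactants to the product? The transition state is early in all four members.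

Now go through the members one at a time, in the order we began with, and ask how far each new bond has come. N8-C6 stands at 28% of its change in bond order at the transition state of the oxazol-2-yl member, and N5-C9 stands at 20% of its change in bond order. At the transition state of the 2-furyl member, N8-C6 and N5-C9 are about equally far along. In numbers, N8-C6 stands at 23% of its change in bond order at the transition state of the 2-furyl member, and N5-C9 stands at 20% of its change in bond order. At the transition state of the 3-furyl member, N8-C6 and N5-C9 are about equally far along. In numbers, N8-C6 stands at 23% of its change in bond order at the transition state of the 3-furyl member, and N5-C9 stands at 21% of its change in bond order. N8-C6 and N5-C9 are about equally far along at the transition state of the 4-pyridyl member. The values behind this are these: N8-C6 stands at 24% of its change in bond order at the transition state of the 4-pyridyl member, and N5-C9 stands at 19% of its change in bond order.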